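Which bonds are new and which bonds change between the two sides of `Cl[C:7]([CH:1]=[C:3]=[O:2])=[O:4].CC(C)(C)[CH:9]=[O:6]>>CC(C)(C)[C@H:9]1[O:4][C:7](Cl)=[CH:1][C:3](=[O:2])[O:6]1`? The step drawn here, read from left to right, is a [4+2] cycloaddition of an alpha-oxoketene with a carbonyl compound to a 1,3-dioxin-4-one.

The aldehyde `CC(C)(C)[CH:9]=[O:6]` carries a tert-butyl group and one hydrogen on C9, and C9 is double-bonded to O6. The other reactant, `[O:2]=[C:3]=[CH:1][C:7](=[O:4])Cl`, has a chlorine on C7, which is double-bonded to O4 and singly bonded to C1. C1 carries one hydrogen and is double-bonded to C3, and C3 is double-bonded to O2. The product `CC(C)(C)[C@@H:9]1[O:6][C:3](=[O:2])[CH:1]=[C:7](Cl)[O:4]1` is a six-membered ring holding two oxygen atoms. O4-C9 is a new bond and C3-O6 is a new bond, so O4 and O6 are the ring oxygens and C9 stands between them, bearing the tert-butyl group. C9 is drawn as a stereocentre. O4-C7 drops to a single bond, and C9-O6 drops to a single bond. C1-C3 drops to a single bond, and C7-C1 rises to a double bond. O2 stands outside the ring as the carbonyl oxygen on C3.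

One set of geometries, optimised at B3LYP-D3(BJ)/def2-SVP, serves both levels; the comparison is of electronic energies in the gas phase; by reaction energy is meant the difference between the separate, relaxed molecules of the two sides. This step's reaction energy is -25.7 kcal/mol at M06-2X/def2-TZVP and -23.8 kcal/mol at ωB97M-V/def2-TZVP, a shift of +1.9 kcal/mol. Within the class, over 473 counted steps, the shift has a median of +1.9 kcal/mol, eight of ten from +1.2 kcal/mol to +2.5 kcal/mol; among those counted, this step lies inside that span. For a further step in this class, add 1.9 kcal/mol to its reaction energy at M06-2X/def2-TZVP to estimate the one at ωB97M-V/def2-TZVP, give or take 0.7 kcal/mol, that span's farthest reach from its median; what the margin covers is the shift's spread among the counted steps, not the error of either level. On this step -25.7 kcal/mol plus 1.9 kcal/mol gives -23.8 kcal/mol, which is the value computed at ωB97M-V/def2-TZVP to the tenth.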